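`CC(C)/[CH:4]=[S+:3]/[O-:5].COCC[C:7]#[CH:9]`

Two new bonds have to be made in this step, C4-C7 and O5-C9: `CC(C)/[CH:4]=[S+:3]/[O-:5].COCC[C:7]#[CH:9]>>COCC[C:7]1=[CH:9][O:5][S:3][C@@H:4]1C(C)C`. On the left, `CC(C)/[CH:4]=[S+:3]/[O-:5]` has C4 carrying an isopropyl group and a hydrogen, joined to S3 by a double bond; S3 in turn carries O5, with a formal positive charge on S3 and a formal negative charge on O5. Its partner, `[CH:9]#[C:7]CCOC`, is a terminal alkyne: C9 bears a hydrogen, C7 bears a chain with a methoxy group at its far end, and a triple bond joins the two. On the right, C4-S3 drops to a single bond, and C7 and C9 are joined by a double bond.

The product, `COCC[C:7]1=[CH:9][O:5][S:3][C@@H:4]1C(C)C`, holds a ring of five atoms. Going round it one meets C4, S3, O5, C9 and C7. C4 keeps its isopropyl group, C7 keeps its chain and C9 keeps its hydrogen. The methoxy oxygen of the chain gains no bond in the drawing and loses none. The drawing names the atoms that meet; how the path between the two sides runs is still open.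

The step drawn here, read from left to right, is a 1,3-dipolar cycloaddition of a sulfine (a thiocarbonyl oxide) to an alkyne. This sulfine has two forms, and this step starts from the one with the larger group on carbon across from the oxygen; its barrier and reaction energy count from that form alone.

For all that comes, unless something else is named, an energy here is an electronic energy at B3LYP-D3(BJ)/def2-SVP in the gas phase and a barrier is counted from the complex of the two partners. Likewise, by bond order is meant the Wiberg bond order in the IAO basis, by charge the IAO charge.

The pairs to watch along the path are C4 with C7 and O5 with C9. Each pair holds one atom of either partner. Take these two pairs: 2% into the stretch of the path in which the bonds change, the electronic energy at B3LYP-D3(BJ)/def2-SVP in the gas phase stands at 13.7 kcal/mol above the complex of the two partners; C4-C7 is 2.66 Å long (bond order 0.06), O5-C9 is 2.49 Å long (0.07).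

Where on this stretch does the transition state lie? 39% of the stretch of the path in which the bonds change lies before the transition state. The two forming bonds have made 31% of their change in bond order at the transition state, on average: by that measure (under 40% early, over 60% late) it is early; where it lies on the way, in per cent of the stretch, is another measure.

Which of the two new bonds, C4-C7 or O5-C9, has come further at that saddle point? C4-C7 and O5-C9 are about equally far along at the transition state.

How high is the transition state? The climb comes out as a barrier of 22.3 kcal/mol at B3LYP-D3(BJ)/def2-SVP in the gas phase, in electronic energy, above the complex of the two partners. Beside it stands a barrier of 29.1 kcal/mol at ωB97M-V/def2-TZVP//B3LYP-D3(BJ)/def2-SVP in the gas phase, in electronic energy, above the complex of the two partners.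

Along the path the bonds change in one stage. Do C4-C7 and O5-C9 change together along it, or one after the other? Along the path C4-C7 and O5-C9 change together. C4-C7 is half changed at 51% of the stretch of the path in which the bonds change, and O5-C9 is half changed at 54% of that stretch.

Return to C4-C7 and O5-C9 beyond the transition state: 51% into the stretch of the path in which the bonds change, the electronic energy at B3LYP-D3(BJ)/def2-SVP in the gas phase stands at 19.7 kcal/mol above the complex of the two partners; C4-C7 is 2.14 Å long (bond order 0.50), O5-C9 is 1.97 Å long (0.50).

At 51% of that stretch the path is not yet at its end: the energy there lies 77.0 kcal/mol above the minimum at the product end of the path. The step as a whole comes with a -57.3 kcal/mol reaction energy at B3LYP-D3(BJ)/def2-SVP in the gas phase, in electronic energy, between the minima at the two ends of the path. Oxidised sulfur needs a larger basis than def2-SVP. This step's reaction energy is better taken from ωB97M-V/def2-TZVP, which on the same geometries gives -47.8 kcal/mol.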